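`Br[C:8]#[N+:3][O-:7].C[C:2](C)=[CH:1]Cl`

Student: How high is the barrier when these two molecules close a ring, and what does the saddle point look like?

Tutor: Let us start where a forecaster started who saw nothing but the drawn structures. The forecaster thought at once of a cycloaddition that would close the ring through one transition state. The forecaster reasoned that C2 carries two methyl groups and would become a quaternary centre. It reasoned that bringing C8 up to such a carbon should cost extra energy. The chlorine on C1 was thought to help O7 bond there, but the forecaster judged that this help would leave the cost at C2 in place. The forecaster also assumed that joining two molecules in the gas phase would add an entropy loss to the free energy. From these thoughts it expected a barrier above that of an unencumbered addition of this kind. On the geometry, the forecaster argued that the carbon-carbon bond would be kept back and should therefore be stretched at the saddle point. It pictured the carbon-oxygen bond as drawn in by the chlorine-bearing carbon, so that this contact should be the tighter of the two. With such a barrier and a ring closure that should release energy, the forecaster concluded that the transition state would sit midway along the path.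

Now to the structures themselves, and then to what the calculation finds. To fix the names, partner A is `[O-:7][N+:3]#[C:8]Br`, which bears N3, O7 and C8, and partner B is `C[C:2](C)=[CH:1]Cl`, which bears C1 and C2. Two bonds form, C8-C2 and O7-C1, and the product `CC1(C)C(Br)=NO[C@@H]1Cl` is a ring of five atoms as drawn. In the calculation the path runs in one stage, and the saddle point has a single imaginary frequency of 395i cm-1.

Take the carbon-carbon contact. The optimised saddle point shows a C8-C2 distance of 2.24 Å at the transition state. On that length, the forecast of 2.30 Å for C8-C2 was 0.06 Å too long, which counts as a hit. The other contact is the one from oxygen to the chlorine-bearing carbon, and here the structure has an O7-C1 distance of 2.40 Å. The forecast of 2.20 Å for O7-C1 was 0.20 Å too short. The guess that this contact would be the tighter of the two does not hold: the carbon-carbon contact is the shorter.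

Lengths say only part of how far a bond has come, and bond orders say the rest. A word on the term: by bond order is meant the Wiberg bond order in the IAO basis, at B3LYP-D3(BJ)/def2-SVP. Counted that way, C8-C2 has made 28% of its change in bond order at the transition state, and O7-C1 has made 20% of its change in bond order. For the pair, on average the two forming bonds stand at 24% of their change in bond order. As for where the saddle point lies on the path, the blind forecast that the transition state would be central does not hold: the saddle point is early.

That leaves the energies, and a convention must come before them: energies are given in free energy (low modes after Grimme, 1 atm) at PBE0-D3(BJ)/def2-TZVP//B3LYP-D3(BJ)/def2-SVP in the gas phase, unless something else is named, and a barrier is counted from the separated molecules. The ring closure comes out with a reaction energy in free energy (low modes after Grimme, 1 atm) between the separate, relaxed molecules of the two sides at PBE0-D3(BJ)/def2-TZVP//B3LYP-D3(BJ)/def2-SVP in the gas phase that comes to -36.5 kcal/mol. To your question about the height, the computed answer is a barrier in free energy (low modes after Grimme, 1 atm) above the separated molecules at PBE0-D3(BJ)/def2-TZVP//B3LYP-D3(BJ)/def2-SVP in the gas phase that comes to 24.5 kcal/mol. Set against this number, the blind forecast of 25.0 kcal/mol for the barrier in free energy (low modes after Grimme, 1 atm) above the separated molecules at PBE0-D3(BJ)/def2-TZVP//B3LYP-D3(BJ)/def2-SVP in the gas phase was 0.5 kcal/mol too high, which counts as a hit.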